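Read from the drawn reactant `[H]/[C-:1]=[NH+:9]/C1(C)NC1[CH3:4]`, the carbon C1 carries one hydrogen and a formal negative charge, and it is doubly bonded to N9, which carries a hydrogen and a formal positive charge. N9 is attached to a ring carbon of a three-membered ring made of two carbons and a nitrogen; that same ring carbon also bears a methyl group. The neighbouring ring carbon bears the methyl carbon C4, and H4 is one of the hydrogens on C4. In the product `CC12NC1[CH2:4][CH2:1][NH:9]2`, C1 is bonded to both C4 and the former H4. Two bonds form, C1-C4 and C1-H4, and one bond, C4-H4, breaks. C1 is thereby inserted between C4 and H4, and a five-membered ring closes that shares two carbons with the small ring. In the drawings C1-N9 drops to a single bond and both formal charges vanish. At the saddle point C1, C4 and H4 make up a three-membered ring of reacting atoms, while C1-N9 lies outside it.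

How high is the climb to this saddle point, and how far does the answer depend on the level at which the energy is evaluated? The convention comes ahead of any value: the level is B3LYP-D3(BJ)/def2-SVP in the gas phase and the energies are given in electronic energy, unless something else is named; a barrier is counted from the minimum at the reactant end of the path. The other levels are single points on the saddle point and minima optimised there.

The shifts come ahead of the barriers. For the dispersion correction, at B3LYP-D3(BJ)/def2-SVP, in electronic energy, the D3(BJ) dispersion term moves the barrier, counted from the minimum at the reactant end of the path, by 1.0 kcal/mol, which counts as about the same. For the other level considered, going from B3LYP-D3(BJ)/def2-SVP to M06-2X/def2-TZVP//B3LYP-D3(BJ)/def2-SVP, in electronic energy in the gas phase, raises the barrier, counted from the minimum at the reactant end of the path, by 7.4 kcal/mol.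

As for the barriers themselves, with the saddle point and the minima on both sides kept as optimised at B3LYP-D3(BJ)/def2-SVP, the barrier in electronic energy above the minimum at the reactant end of the path in the gas phase comes to 24.9 kcal/mol at B3LYP-D3(BJ)/def2-SVP, 25.9 kcal/mol at B3LYP/def2-SVP and 32.3 kcal/mol at M06-2X/def2-TZVP.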